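At the reactant end of the path stand two molecules, and the step to follow is `C/[C:1](CC#N)=[S+:4]\[O-:5].COC(=O)[CH:8]=[CH2:3]>>COC(=O)[C@@H:8]1[C@@:1](C)(CC#N)[S:4][O:5][CH2:3]1`. The step drawn here, read from left to right, is a 1,3-dipolar cycloaddition of a sulfine (a thiocarbonyl oxide) to an alkene.

One molecule, `C/[C:1](CC#N)=[S+:4]\[O-:5]`, has a carbon, C1, that carries a methyl group and a methylene bearing the cyano group. C1 is double-bonded to S4. S4 holds the formal positive charge and is bonded to O5, which holds the formal negative charge. The other molecule, `[CH2:3]=[CH:8]C(=O)OC`, is an ester: C8 carries the ester group and is double-bonded to C3, a methylene end. Neither molecule has a ring as drawn.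

Read across the arrow, the labels tell which atoms meet. Two bonds form, C1-C8 and O5-C3. C1-S4 drops to a single bond, and C8-C3 drops to a single bond. The formal charges on S4 and O5 are gone in the drawn product. The ring drawn there holds five atoms: C1, S4, O5, C3 and C8. C1 keeps its methyl group and the methylene bearing the cyano group, and C8 keeps the ester group, so the two carbons carrying these groups end up as neighbours in that ring.

Now the path itself. Energies are given in electronic energy at B3LYP-D3(BJ)/def2-SVP in the gas phase, unless something else is named, and a barrier is counted from the complex of the two partners. This step's numbers are for its exo transition state. The bond orders are of Wiberg's kind, in the IAO basis and the charges are IAO charges. Where does the transition state lie? The transition state lies at 47% of the stretch of the path in which the bonds change. The atoms to look at there are C1 with C8 and O5 with C3: 47% into the stretch of the path in which the bonds change, the electronic energy at B3LYP-D3(BJ)/def2-SVP in the gas phase stands at 17.5 kcal/mol above the complex of the two partners; C1-C8 is 2.38 Å long (bond order 0.30), O5-C3 is 1.99 Å long (0.43). Judged by how far the bond changes have come, the transition state is early.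

Next comes the height. How high is the climb? The calculation finds a barrier in electronic energy above the complex of the two partners at B3LYP-D3(BJ)/def2-SVP in the gas phase that comes to 17.5 kcal/mol. Right beside it stands a barrier in electronic energy above the complex of the two partners at ωB97M-V/def2-TZVP//B3LYP-D3(BJ)/def2-SVP in the gas phase that comes to 25.8 kcal/mol.

The two new bonds are C1-C8 and O5-C3. Do they change together or one after the other? C1-C8 reaches half of its change at 60% of the stretch of the path in which the bonds change, and O5-C3 reaches half of its change at 51% of that stretch. How many stages does the path have? The path has a single stage.

Then look again at C1 with C8 and at O5 with C3: 74% into the stretch of the path in which the bonds change, the electronic energy at B3LYP-D3(BJ)/def2-SVP in the gas phase stands at 5.0 kcal/mol above the complex of the two partners; C1-C8 is 2.10 Å long (bond order 0.65), O5-C3 is 1.66 Å long (0.80). The point at 74% of that stretch is not the path's end: its energy stands 33.8 kcal/mol above the minimum at the product end of the path. The step carries a -28.8 kcal/mol reaction energy in electronic energy between the minima at the two ends of the path at B3LYP-D3(BJ)/def2-SVP in the gas phase. A basis as small as def2-SVP describes oxidised sulfur poorly. This step's reaction energy is better taken from ωB97M-V/def2-TZVP, which on the same geometries gives -25.2 kcal/mol.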